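I start with the drawn structures. One reactant is `C=C/C=C/[c:2]1[cH:6][cH:1][cH:3]o1`, a ring of five atoms with one oxygen. C2 carries the butadienyl chain. C3 carries only a hydrogen. Both sit next to the ring oxygen. C6 and C1 fill the back of the ring. The other reactant is `N#C/[CH:4]=[CH:9]\C#N`, with a cyano group on C4 and another on C9.

Now the bonds. C2-C4 forms. C3-C9 forms. C2-C6 drops to a single bond, and C1-C3 drops to a single bond. C6-C1 rises to a double bond. C4-C9 drops to a single bond. The reacting atoms close a ring of six atoms at the transition state, in the exo shape. The product is `C=C/C=C/[C@]12C=C[C@H](O1)[C@H](C#N)[C@@H]2C#N`, with the oxygen as a bridge.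

How high is the climb? The forecaster reasoned that the furan ring gives up its cyclic stabilisation on the way to the saddle point. That should push the barrier above the value of an open-chain diene. The forecaster thought that the two cyano groups pull electron density from the alkene. It reasoned that this should ease the frontier interaction and bring the barrier back down. For the reaction energy, the forecaster argued that trading two pi bonds for two sigma bonds pays. It expected the lost ring stabilisation to eat into that gain.

I fix the convention before any energy: the level is ωB97M-V/def2-TZVP//B3LYP-D3(BJ)/def2-SVP in the gas phase and the energies are given in electronic energy, unless something else is named; a barrier is counted from the separated molecules. For this saddle point I get a 16.4 kcal/mol barrier in electronic energy above the separated molecules at ωB97M-V/def2-TZVP//B3LYP-D3(BJ)/def2-SVP in the gas phase. On the height of the climb, the blind forecast of 16.0 kcal/mol for the barrier in electronic energy above the separated molecules at ωB97M-V/def2-TZVP//B3LYP-D3(BJ)/def2-SVP in the gas phase lies 0.4 kcal/mol under the calculated value and counts as a hit. The product side comes next, with a reaction energy in electronic energy between the separate, relaxed molecules of the two sides at ωB97M-V/def2-TZVP//B3LYP-D3(BJ)/def2-SVP in the gas phase that comes to -9.1 kcal/mol. The blind forecast of -11.0 kcal/mol for the reaction energy in electronic energy between the separate, relaxed molecules of the two sides at ωB97M-V/def2-TZVP//B3LYP-D3(BJ)/def2-SVP in the gas phase lies 1.9 kcal/mol under the calculated value and counts as a hit.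

One saddle point, several numbers. I keep the geometries and change the level: keeping the structures of the saddle point and of the minima on both sides as B3LYP-D3(BJ)/def2-SVP gave them, the barrier in electronic energy above the separated molecules in the gas phase is 13.0 kcal/mol at B3LYP-D3(BJ)/def2-SVP, 14.1 kcal/mol at M06-2X/6-31G(d), 15.1 kcal/mol at ωB97X-D/def2-SVP, 18.2 kcal/mol at ωB97X-D/def2-TZVP and 16.4 kcal/mol at ωB97M-V/def2-TZVP. I take the shifts one at a time. To begin, set against B3LYP-D3(BJ)/def2-SVP, M06-2X/6-31G(d)//B3LYP-D3(BJ)/def2-SVP raises the barrier, counted from the separated molecules, by 1.1 kcal/mol, both in electronic energy in the gas phase. Next, set against B3LYP-D3(BJ)/def2-SVP, ωB97X-D/def2-SVP//B3LYP-D3(BJ)/def2-SVP raises the barrier, counted from the separated molecules, by 2.1 kcal/mol, both in electronic energy in the gas phase. And with the triple-zeta basis, set against B3LYP-D3(BJ)/def2-SVP, ωB97X-D/def2-TZVP//B3LYP-D3(BJ)/def2-SVP raises the barrier, counted from the separated molecules, by 5.2 kcal/mol, both in electronic energy in the gas phase.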